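`C1CC1[N+:7](=[CH2:9])[O-:1].N#C[C:2](C#N)=[CH2:6]`

The bonds change inside a ring of five atoms: O1, N7 and C9 from one molecule, C2 and C6 from the other. The three-atom partner is `C1CC1[N+:7](=[CH2:9])[O-:1]`, in which N7 carries a cyclopropyl group and a formal positive charge, O1 carries the formal negative charge, and C9 is a methylene end doubly bonded to N7. The two-atom partner is `N#C[C:2](C#N)=[CH2:6]`, an alkene whose C2 bears two cyano groups and whose C6 is a plain methylene end.

The product is `N#C[C:2]1(C#N)[CH2:9][N:7](C2CC2)[O:1][CH2:6]1`. In it O1 is joined to C6 and C9 is joined to C2, so two bonds form: O1-C6 is a new bond, and C9-C2 is a new bond. C9-N7 drops to a single bond, and C2-C6 drops to a single bond as well. The formal charges on N7 and O1 are gone in the drawn product, and the two cyano groups stay on C2, now a ring atom beside C9 and C6.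

Three things are open. Do the two new bonds close together or one after the other? Where on the path does the transition state lie? How high is the barrier?

Two conventions are needed for following the path. For what a bond order means, the bond orders are of Wiberg's kind, in the IAO basis. For the energies, what follows is electronic energy at B3LYP-D3(BJ)/def2-SVP in the gas phase wherever nothing else is named, with each barrier counted from the complex of the two partners.

What to look at on the way up is the pair of gaps across which the ring has to close, the one between the oxygen and the unsubstituted methylene end of the alkene, and the one between the two carbons. In the calculation, at 25% of the stretch of the path in which the bonds change the electronic energy at B3LYP-D3(BJ)/def2-SVP in the gas phase is 5.4 kcal/mol above the complex of the two partners, with C9-C2 at 2.64 Å (bond order 0.10), O1-C6 at 2.02 Å (0.31).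

Which of the two contacts changes first over the whole path? The computed bond orders settle this: along the path O1-C6 changes before C9-C2.

Where is the top of the path? By the calculation, the transition state lies at 50% of the stretch of the path in which the bonds change.

How high is that top? The saddle point stands for a barrier of 9.7 kcal/mol in electronic energy above the complex of the two partners at B3LYP-D3(BJ)/def2-SVP in the gas phase. A single-point energy on the same geometries yields a barrier of 9.8 kcal/mol in electronic energy above the complex of the two partners at ωB97M-V/def2-TZVP//B3LYP-D3(BJ)/def2-SVP in the gas phase.

What remains is the product end of the path, where the same two distances are to be read again, now as bonds of the five-membered ring. There, at 98% of the stretch of the path in which the bonds change the electronic energy at B3LYP-D3(BJ)/def2-SVP in the gas phase is 6.1 kcal/mol below the complex of the two partners, with C9-C2 at 1.72 Å (bond order 0.81), O1-C6 at 1.46 Å (0.93).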